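The bonds to be made and broken carry their atom labels in the reaction `COC(=O)[N:6]=[C:3]=O.[CH4:4]>>COC(=O)[NH:6][C:3](=O)[CH3:4]`. Sorted by what happens to the bonds, this step stands with steps that start from two molecules, from a public data set, recomputed at one level, in which likewise a carbon-carbon bond forms, a hydrogen-nitrogen bond forms, a carbon-hydrogen bond breaks and a carbon-nitrogen double bond becomes a single bond. For the class it counts which bonds change and which of them share an atom, nothing else in the molecules; no member has more than 10 non-hydrogen atoms.

One molecule, `COC(=O)[N:6]=[C:3]=O`, is an isocyanate: N6 is doubly bonded to C3, and C3 is doubly bonded to an oxygen atom. C3 has two neighbours as drawn, N6 and that oxygen, and N6 also has two, C3 and the carbonyl carbon of a methyl ester group. That carbonyl carbon carries a doubly bonded oxygen and a methoxy oxygen. Neither molecule carries a formal charge. The other molecule, `[CH4:4]`, is methane: C4 with four hydrogen atoms, of which H4 is the one that changes partner. C4-H4 breaks, and H4 ends up on N6, where N6-H4 forms. C4, with its three other hydrogen atoms, joins C3, and C4-C3 forms. N6-C3 drops to a single bond. At the saddle point the reacting atoms C3, N6, H4 and C4 form a ring of four atoms. What is new in the product, `COC(=O)[NH:6][C:3]([CH3:4])=O`, is a methyl group on C3 and a hydrogen on N6: C3 now bears C4, N6 and its oxygen, and N6 bears the former H4, C3 and the ester group.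

The two barriers told here count from the separated molecules; in this class two molecules meet at the saddle point; all at B3LYP-D3(BJ)/def2-SVP, geometries and harmonic frequencies too, as ideal gases at 298.15 K and 1 atm each. To reach a free energy of activation the electronic barrier is corrected for zero-point energy, for thermal enthalpy and, through minus the temperature times its change, for entropy. In free energy the barrier of this step reads 73.9 kcal/mol, in electronic energy 66.3 kcal/mol: they differ by the correction, +7.6 kcal/mol. Taken alone the entropy term amounts to +10.3 kcal/mol; joining two freely moving molecules into one unit at the saddle point trades translation and rotation for vibration. Among 75 steps of this class the correction runs from +7.4 kcal/mol to +11.2 kcal/mol in four cases of five, with +9.0 kcal/mol as its median; the step told here lies inside that range. An estimate for a further step of the class: its electronic barrier and 9.0 kcal/mol on top, give or take 2.2 kcal/mol; at least four counted steps in five bear that out. This step's own sum, 75.3 kcal/mol, misses the computed 73.9 kcal/mol by 1.4 kcal/mol: inside the margin.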